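In `c1c(OCCc2c(C)noc2C)cc2c([C@H](CC2)[C@H]([C:9](=O)[O-:1])CC)c1.[CH3:2][Br:7]>>c1cc(cc2c1[C@H](CC2)[C@@H](CC)[C:9]([O:1][CH3:2])=O)OCCc1c(C)noc1C.[Br-:7]` the bond to make is O1-C2 and the bond to break is C2-Br7. What happens here is an SN2 attack on an alkyl halide by a carboxylate. O1 carries the negative charge of the carboxylate on the substrate, C2 is the methyl carbon of the bromomethane, and the products are the methyl ester and the bromide ion. As a synthetic chemist I want one figure for this step, and three questions come first. What is the barrier? In what kind of energy is it quoted? From what zero is it counted?

In what follows, barriers start from the separate molecules, as gas-phase electronic energy, if nothing else is said. Behind both energies and geometries stands OrbMol v2, which is a neural network potential. The calculation gives the step a barrier that comes to 2.2 kcal/mol above the separate molecules, in electronic energy. The path started from one initial conformer.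

That figure is the bare electronic one, so the second question comes next. Going to free energy brings in the treatment of low modes after Grimme. In that treatment the entropy of each vibration lies between that of a harmonic oscillator and that of a free rotor, and a softer vibration sits closer to the rotor, while zero-point energy and enthalpy stay harmonic. On the scale of free energy (Grimme's treatment of low modes, 298 K, 1 atm), the barrier counted from the separated molecules lies 12.9 kcal/mol higher than in electronic energy. In the calculation the step then carries a barrier that comes to 15.1 kcal/mol above the isolated molecules, in free energy.

That leaves the third question. The two partners can be counted as separated molecules, or as the single unit they form. Both zeros belong to one and the same saddle point. Taken the second way, the saddle point stands at a barrier that comes to 12.2 kcal/mol above the complex of both partners, in electronic energy. The electronic barrier is 10.0 kcal/mol higher from the partners' complex than from the isolated molecules. In free energy the same saddle point stands at a barrier that comes to 12.9 kcal/mol above the complex of the two partners, in free energy. The potential was fitted to ωB97M-V/def2-TZVPD.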